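The forecaster thought first of the charged pair of nitrogen atoms in the left-hand molecule of `O=C1CC[N+:2](=[CH2:7])[N-:6]1.CN(C)C(=O)[C:4]#[CH:9]>>CN(C)C(=O)[C:4]1=[CH:9][N:6]2C(=O)CC[N:2]2[CH2:7]1`. The step drawn here, read from left to right, is a 1,3-dipolar cycloaddition of an azomethine imine to an alkyne. Partner A is `[CH2:7]=[N+:2]1CCC(=O)[N-:6]1`, which bears N2, N6 and C7, and partner B is `[CH:9]#[C:4]C(=O)N(C)C`, which bears C4 and C9.

In partner A, N2 bears the formal positive charge and the methylene carbon C7, and the neighbouring N6 bears the formal negative charge. That molecule is a five-membered ring with one carbonyl group. In partner B, C9 is the terminal carbon of the triple bond, and C4 carries the dimethylamide group. Two bonds form, C7-C4 and N6-C9. C7-N2 drops to a single bond, and C4-C9 is drawn as a double bond in the product. The product holds two five-membered rings that share the nitrogen-nitrogen bond.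

The forecaster reasoned that N6 would be the nucleophilic end of partner A. It reasoned that the amide carbonyl group would pull electron density out of the triple bond, and that C9 would become the electrophilic site. The forecaster argued that this match should give a short N6-C9 contact at the transition state. The amide group on C4 was thought to push the C7-C4 contact out to a longer distance. The forecaster expected a small frontier gap between the partners, and it reasoned that this gap would keep the barrier down. The forecaster argued that the linear alkyne would have to bend, and that this should keep the barrier from being very low. The forecaster reasoned that partial bond formation and a mild distortion of the alkyne should mean an early transition state.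

The geometry comes next, beginning with the carbon-carbon contact. The optimised structure of the transition state has C7-C4 measuring 2.24 Å at the transition state. The forecast of 2.45 Å for C7-C4 was 0.21 Å too long. The carbon-nitrogen contact in the same structure shows N6-C9 measuring 2.14 Å. The forecast of 2.18 Å for N6-C9 was 0.04 Å too long, which counts as a hit. For scale, the path ends with C7-C4 measuring 1.52 Å at the product end of the path and N6-C9 measuring 1.37 Å. Along the reaction coordinate, the path runs in one stage.

The electrons between the atoms give a second measure. For this measure, the bond orders are of Wiberg's kind, in the IAO basis and the charges are IAO charges, at B3LYP-D3(BJ)/def2-SVP. The two new bonds stand at a bond order of 0.30 for C7-C4 at the transition state and a bond order of 0.33 for N6-C9. The two bonds that lose order in the calculation show a bond order of 1.43 for C7-N2 and a bond order of 2.44 for C4-C9. Expressed as progress, C7-C4 has covered 30% of the way to its product bond order, and N6-C9 has covered 28% of the way to its product bond order. On average the two forming bonds stand at 29% of their change in bond order. C7-C4 and N6-C9 are about equally far along at the transition state. As to the place of this structure on the path, the blind forecast that the transition state would be early holds: this is an early transition state.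

What do the frontier orbitals look like? The calculation places the HOMO of partner A at -6.2 eV at B3LYP-D3(BJ)/def2-SVP and the LUMO of partner A at -1.7 eV at B3LYP-D3(BJ)/def2-SVP. The other molecule contributes the HOMO of partner B at -6.8 eV at B3LYP-D3(BJ)/def2-SVP and the LUMO of partner B at -0.9 eV at B3LYP-D3(BJ)/def2-SVP. Across the two possible pairings, the gap from the HOMO of partner A to the LUMO of partner B at B3LYP-D3(BJ)/def2-SVP, 5.3 eV, and the gap from the HOMO of partner B to the LUMO of partner A at B3LYP-D3(BJ)/def2-SVP, 5.1 eV, are about the same.

Charge also moves between the molecules. Between the partners, partner A has given up 0.10 e of charge at the transition state, and partner B has taken up 0.10 e of charge at the transition state. At the nitrogen end, the reactant end of the path has N6 with a charge of -0.35 e at the reactant end of the path, and the transition state has N6 with a charge of -0.28 e at the transition state. At the amide-bearing carbon, the reactant end of the path has C4 with a charge of -0.10 e at the reactant end of the path, and the transition state has C4 with a charge of -0.15 e at the transition state.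

The energies remain. For these, the setting, unless another is named: electronic energy, M06-2X/def2-TZVP//B3LYP-D3(BJ)/def2-SVP, the gas phase, with a barrier measured from the separated molecules. Bending each molecule into its shape at the transition state carries a cost, and the electronic distortion energy of partner B at B3LYP-D3(BJ)/def2-SVP in the gas phase, 9.4 kcal/mol, is smaller than that of partner A, 11.7 kcal/mol. Against these costs the calculation sets an electronic interaction energy of -20.4 kcal/mol between the two distorted partners at the transition state at B3LYP-D3(BJ)/def2-SVP in the gas phase. Over the full step from the two molecules to the bicyclic product, the calculation has a -59.1 kcal/mol reaction energy in electronic energy between the separate, relaxed molecules of the two sides at M06-2X/def2-TZVP//B3LYP-D3(BJ)/def2-SVP in the gas phase. For the climb to the transition state, the result is a barrier that comes to 5.5 kcal/mol in electronic energy above the separated molecules at M06-2X/def2-TZVP//B3LYP-D3(BJ)/def2-SVP in the gas phase. The blind forecast of 14.5 kcal/mol for the barrier in electronic energy above the separated molecules at M06-2X/def2-TZVP//B3LYP-D3(BJ)/def2-SVP in the gas phase was 9.0 kcal/mol too high.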